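Reacting atoms, as drawn in `C[C:9](C)=[CH:8][CH2:2][O:6][S@:7](=O)c1ccccc1>>C[C:9](C)([CH:8]=[CH2:2])[S@@:7](=O)(c1ccccc1)=[O:6]`: C9 is an alkene carbon with two methyl groups on it, double-bonded to C8, which carries one hydrogen; C2 is a methylene linking C8 to O6; S7 bears O6, a doubly bonded oxygen and a phenyl group.

The step drawn here, read from left to right, is a [2,3] rearrangement of an allyl sulfinate to an allyl sulfone.

Note for later: the reactant has a three-carbon allyl unit, C2, C8 and C9, tied through O6 to sulfur at its methylene end, and the dimethyl-substituted end, C9, is the one that meets S7. C9-S7 forms, and C2-O6 breaks. C8-C2 rises to a double bond, C9-C8 drops to a single bond, and O6-S7 rises to a double bond. At the saddle point C9, C8, C2, O6 and S7 make a ring of five atoms. In the product C9 bears S7 and a new vinyl group made of C8 and C2, and S7 carries two doubly bonded oxygens, O6 being one of them.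

Barriers from the reactant at its lowest located minimum, in electronic energy, in the gas phase, on geometries optimised at B3LYP-D3(BJ)/def2-SVP. From B3LYP-D3(BJ)/def2-SVP to ωB97M-V/def2-TZVP this step's barrier goes from 30.6 kcal/mol to 31.9 kcal/mol: by +1.3 kcal/mol. For that change the class's median is +0.7 kcal/mol over 38 steps computed alike; eight of ten lie between -0.4 kcal/mol and +1.3 kcal/mol; this step lies at the upper edge of that span. The class moves by +0.7 kcal/mol in the median, by less than its allowance; on a single step the median may help or not; what carries over to a next step computed alike is the barrier at B3LYP-D3(BJ)/def2-SVP plus the class's median, with an allowance of 1.1 kcal/mol, as an estimate of the barrier at ωB97M-V/def2-TZVP: in the class itself that held for eight of ten or more of the steps. This step's own two misses: 1.3 kcal/mol with nothing added, 0.6 kcal/mol with the median added (31.3 kcal/mol against 31.9 kcal/mol); the second is within the allowance. This step is not among the 38 steps counted.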